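Which bonds have to be made and which broken in `c1ccc([NH2+:3][BH3-:7])cc1.C/[CH:4]=[N:8]/C>>c1ccc([NH:3][BH2:7])cc1.C[CH2:4][NH:8]C`? As drawn, from left to right, this step is a transfer of two hydrogens from an amine borane to an imine. Take the hydrogens one at a time. H3 passes from N3 to N8: H3-N8 forms, H3-N3 breaks. H7 passes from B7 to C4: H7-C4 forms, B7-H7 breaks. What do you see on the left side? The amine borane `[BH3-:7][NH2+:3]c1ccccc1` has a phenyl ring on N3, and N3 also carries H3, one other hydrogen and B7. You find the formal plus charge on N3 and the formal minus charge on B7, which carries H7 and two other hydrogens. Its partner, the imine `C/[CH:4]=[N:8]/C`, has a double bond between C4 and N8. C4 carries a methyl group and one hydrogen, and N8 carries a methyl group. And on the right side? In `[BH2:7][NH:3]c1ccccc1`, drawn with no formal charges, N3 carries the phenyl ring, one hydrogen and B7, and B7 carries two hydrogens. C4-N8 drops to a single bond in the amine `C[CH2:4][NH:8]C`, where C4 carries a methyl group and two hydrogens, and N8 carries a methyl group and one hydrogen. One set of geometries, optimised at B3LYP-D3(BJ)/def2-SVP, serves both levels; reaction energies are differences between the separate, relaxed molecules of the two sides; the comparison is of electronic energies in the gas phase. This step's reaction energy is -30.6 kcal/mol at B3LYP-D3(BJ)/def2-SVP and -28.5 kcal/mol at B3LYP-D3(BJ)/def2-TZVP, a shift of +2.1 kcal/mol. In this class, with 127 steps counted, the same change of level shifts the reaction energy by +1.1 kcal/mol in the median, by +0.5 kcal/mol to +1.8 kcal/mol in eight of ten; this step is among those counted and lies over that span. For a further step of this class, add 1.1 kcal/mol to its reaction energy at B3LYP-D3(BJ)/def2-SVP to estimate the one at B3LYP-D3(BJ)/def2-TZVP, with a margin of 0.7 kcal/mol, as far as that span reaches from the median; the margin tells how well the one level can stand in for the other in this class, not how accurate either is. Worked on this step, -30.6 kcal/mol plus 1.1 kcal/mol makes -29.5 kcal/mol, where B3LYP-D3(BJ)/def2-TZVP gives -28.5 kcal/mol; the two values lie 1.0 kcal/mol apart, outside the margin.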